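In `C[N+:9](=[CH2:5])[N-:1]C(=O)C(F)(F)F.C[C:7]#[C:8]C=O>>C[N:9]1[CH2:5][C:7](C)=[C:8](C=O)[N:1]1C(=O)C(F)(F)F`, a trifluoroacetyl group sits on N1, the negatively charged nitrogen. Next to it stands N9, which carries a methyl group, the positive charge and a double bond to the methylene end C5. In the other partner, C7 of the triple bond bears a methyl group and C8 bears the aldehyde group.

The step drawn here, read from left to right, is a 1,3-dipolar cycloaddition of an azomethine imine to an alkyne.

Which bonds must change? Two bonds form, C5-C7 and N1-C8; C5-N9 drops to a single bond and C7-C8 drops to a double bond. The product holds a five-membered ring with two neighbouring nitrogens.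

What should this cost, and what should it release? The forecaster reasoned that the trifluoroacetyl group would pull electron density out of N1 and deactivate the dipole. It reasoned that the linear triple bond would have to bend on the way to the transition geometry, and that this would add to the cost. The forecaster expected the pull of the aldehyde to make up part of that cost. The forecaster expected a strongly exothermic step because two new sigma bonds would replace two pi systems.

How high is the barrier? The setting, unless another is named: electronic energy, ωB97M-V/def2-TZVP//B3LYP-D3(BJ)/def2-SVP, the gas phase, with a barrier measured from the separated molecules. The calculation arrives at a 12.0 kcal/mol barrier in electronic energy above the separated molecules at ωB97M-V/def2-TZVP//B3LYP-D3(BJ)/def2-SVP in the gas phase. The blind forecast of 14.0 kcal/mol for the barrier in electronic energy above the separated molecules at ωB97M-V/def2-TZVP//B3LYP-D3(BJ)/def2-SVP in the gas phase came out 2.0 kcal/mol too high, which counts as a hit.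

What happens to that barrier when the kind of energy changes? Zero-point energy comes in with a 13.3 kcal/mol barrier in electronic energy with zero-point energy above the separated molecules at ωB97M-V/def2-TZVP//B3LYP-D3(BJ)/def2-SVP in the gas phase. The next kind brings a 12.8 kcal/mol barrier in enthalpy above the separated molecules at ωB97M-V/def2-TZVP//B3LYP-D3(BJ)/def2-SVP in the gas phase. The free energy of activation is the difference in free energy between the saddle point and the separated molecules in a chosen standard state. The climb now comes out as a 27.3 kcal/mol barrier in free energy (harmonic, 1 atm) above the separated molecules at ωB97M-V/def2-TZVP//B3LYP-D3(BJ)/def2-SVP in the gas phase. Treating the low modes differently yields a 27.5 kcal/mol barrier in free energy (low modes after Grimme, 1 atm) above the separated molecules at ωB97M-V/def2-TZVP//B3LYP-D3(BJ)/def2-SVP in the gas phase. The change of standard state brings a 25.4 kcal/mol barrier in free energy (harmonic, 1 M) above the separated molecules at ωB97M-V/def2-TZVP//B3LYP-D3(BJ)/def2-SVP in the gas phase and a 25.6 kcal/mol barrier in free energy (low modes after Grimme, 1 M) above the separated molecules at ωB97M-V/def2-TZVP//B3LYP-D3(BJ)/def2-SVP in the gas phase.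

What do other levels of theory make of the same structures? Level after level on the same structures (the saddle point and the minima on both sides, from B3LYP-D3(BJ)/def2-SVP), the barrier in electronic energy above the separated molecules in the gas phase reads 5.6 kcal/mol at B3LYP-D3(BJ)/def2-SVP, 13.2 kcal/mol at B3LYP/6-31G(d), 8.2 kcal/mol at PBE0-D3(BJ)/def2-TZVP, 9.1 kcal/mol at ωB97X-D/def2-SVP and 12.0 kcal/mol at ωB97M-V/def2-TZVP. Taken one at a time, going from B3LYP-D3(BJ)/def2-SVP to B3LYP/6-31G(d)//B3LYP-D3(BJ)/def2-SVP, in electronic energy in the gas phase, raises the barrier, counted from the separated molecules, by 7.6 kcal/mol. In the same way, going from B3LYP-D3(BJ)/def2-SVP to PBE0-D3(BJ)/def2-TZVP//B3LYP-D3(BJ)/def2-SVP, in electronic energy in the gas phase, raises the barrier, counted from the separated molecules, by 2.6 kcal/mol. Finally, going from B3LYP-D3(BJ)/def2-SVP to ωB97X-D/def2-SVP//B3LYP-D3(BJ)/def2-SVP, in electronic energy in the gas phase, raises the barrier, counted from the separated molecules, by 3.5 kcal/mol.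

Where does the step lead? The path ends with a reaction energy that comes to -42.2 kcal/mol in electronic energy between the minima at the two ends of the path at ωB97M-V/def2-TZVP//B3LYP-D3(BJ)/def2-SVP in the gas phase. The geometry's own level has a reaction energy that comes to -40.8 kcal/mol in electronic energy between the minima at the two ends of the path at B3LYP-D3(BJ)/def2-SVP in the gas phase. The two sides also show a reaction energy that comes to -60.1 kcal/mol in electronic energy between the separate, relaxed molecules of the two sides at ωB97M-V/def2-TZVP//B3LYP-D3(BJ)/def2-SVP in the gas phase. The blind forecast of -46.0 kcal/mol for the reaction energy in electronic energy between the separate, relaxed molecules of the two sides at ωB97M-V/def2-TZVP//B3LYP-D3(BJ)/def2-SVP in the gas phase came out 14.1 kcal/mol too high.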